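What happens when this nitrone meets this alkene, and how high is the climb?

Good question, so let us take it slowly. We start at the reactant end of the path, with the two molecules as drawn: `C1CC1[N+:2](=[CH2:8])[O-:5].C[C:9](C(F)(F)F)=[CH2:3]>>C[C@:9]1(C(F)(F)F)[CH2:8][N:2](C2CC2)[O:5][CH2:3]1`. As drawn, from left to right, this step is a 1,3-dipolar cycloaddition of a nitrone to an alkene.

Read the left side atom by atom, and take your time with the labels. In the nitrone, N2 carries the formal positive charge and holds three groups: the cyclopropyl ring, O5 with its formal negative charge, and the methylene carbon C8, joined to N2 by a double bond. In the alkene, C9 bears a methyl group and a trifluoromethyl group, and a double bond joins it to the methylene carbon C3.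

Now read the right side. C8 is bonded to C9 and O5 is bonded to C3, so two new bonds form, C8-C9 and O5-C3. The atoms C9, C8, N2, O5 and C3 make up a ring of five atoms, and the cyclopropyl group stays on N2. C8-N2 drops to a single bond, and C9-C3 drops to a single bond. The methyl and trifluoromethyl groups both stay on C9. The path followed here is the exo one, with the methyl group as the reference group.

Two conventions are needed now. What follows is electronic energy at B3LYP-D3(BJ)/def2-SVP in the gas phase, with each barrier counted from the complex of the two partners, wherever nothing else is named. Also, bond orders are Wiberg bond orders in the IAO basis.

For the atom pairs C8 with C9 and O5 with C3, the point at 2% of the stretch of the path in which the bonds change has an electronic energy at B3LYP-D3(BJ)/def2-SVP in the gas phase of 4.1 kcal/mol above the complex of the two partners, with 2.76 Å for C8-C9 (bond order 0.05), 2.51 Å for O5-C3 (0.08).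

Where does the transition state lie? The transition state comes at 54% of the stretch of the path in which the bonds change. Along the path the bonds change in one stage.

How far have the two forming bonds come at that point? The two forming bonds have made 42% of their change in bond order at the transition state, on average: by that measure (under 40% early, over 60% late) it is central; where it lies on the way, in per cent of the stretch, is another measure.

How high is the climb? The calculation gives a 14.4 kcal/mol barrier at B3LYP-D3(BJ)/def2-SVP in the gas phase, in electronic energy, above the complex of the two partners, and beside it stands a 17.5 kcal/mol barrier at ωB97M-V/def2-TZVP//B3LYP-D3(BJ)/def2-SVP in the gas phase, in electronic energy, above the complex of the two partners.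

Now return to the atoms C8, C9, O5 and C3. At the transition state, the point at 54% of the stretch of the path in which the bonds change has an electronic energy at B3LYP-D3(BJ)/def2-SVP in the gas phase of 14.4 kcal/mol above the complex of the two partners, with 2.15 Å for C8-C9 (bond order 0.40), 2.03 Å for O5-C3 (0.41).

The point at 54% of that stretch is not the path's end: its energy stands 37.7 kcal/mol above the minimum at the product end of the path. The step has a reaction energy of -23.3 kcal/mol at B3LYP-D3(BJ)/def2-SVP in the gas phase, in electronic energy, between the minima at the two ends of the path.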